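What has to be known before anything else is what is drawn: `c1(C2=NN([C@@H](C2)c2ccc(cc2)[N+](=O)[O-])C([CH2:2][Cl:9])=O)ccc(Br)cc1.CC(=O)N[C@H](C(NC)=O)C[S-:3]>>[CH2:2]([S:3]C[C@@H](C(NC)=O)NC(C)=O)C(=O)N1[C@H](c2ccc(cc2)[N+]([O-])=O)CC(=N1)c1ccc(Br)cc1.[Cl-:9]`. The forecaster reasoned at once that S3 should attack C2 from the back and push out chloride in a single step.

How high should the barrier be, judging from the structures alone? The forecaster judged C2 to be a primary carbon next to an acyl group. It reasoned that the carbonyl should stabilise an electron-rich transition state. The forecaster assumed that the ring nitrogen would donate less than an ordinary amide nitrogen, and that this would keep the carbonyl electron-poor and activate C2.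

What should stand against all this? The forecaster pictured a thiolate bound to the substrate before reaction. It reasoned that this thiolate would have to give up part of that stabilisation as charge spread toward the chloride. A real barrier should therefore remain, even in a step expected to run strongly downhill. A soft, polarisable sulfur and a fair leaving group should work in the opposite direction.

What should the two changing bonds look like at the top? The forecaster reasoned that a strongly downhill step should have an early to moderately early transition state. C2-Cl9 should be stretched beyond its normal length, and C2-S3 should remain well beyond its final length.

Each of these claims needs a number to test it.

The step is a displacement of chloride from a chloroacetamide by a thiolate.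

Energies and geometries were produced by the neural network potential OrbMol v2.

Numbers mean gas-phase free energy (1 atm, 298 K, Grimme's treatment of low modes), measured from the two partners' complex, if nothing else is said.

What does the step cost, then? The calculation arrives at a barrier of 9.1 kcal/mol. The blind forecast of 11.0 kcal/mol for the barrier turned out 1.9 kcal/mol too high. The barrier rests on one starting conformer.

The geometry of the saddle point comes next, and a length alone leaves open how much bond is present. Charges and Wiberg bond orders are those of GFN2-xTB.

What has to be known about the bond that forms? The computed structures show C2-S3 of length 1.83 Å at the path's product end and a C2-S3 distance of 2.45 Å at the saddle. The forecast of 2.52 Å for C2-S3 came out 0.07 Å too long.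

How much of a bond goes with that distance? The saddle point has a C2-S3 bond order of 0.36.

And the bond that breaks? The reactant has C2-Cl9 of length 1.81 Å at the reactant end. The optimised saddle point carries a C2-Cl9 bond order of 0.48 in the transition structure, and with it a C2-Cl9 distance of 2.22 Å at the transition state. The guess of 2.24 Å for C2-Cl9 proved 0.02 Å too long. The potential was trained to match ωB97M-V in def2-TZVPD.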